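`Fc1cccc([N:3]=[N+:2]=[N-:4])c1.C[C:7](C(=O)C(F)(F)F)=[CH2:8]`

Five atoms make up the ring in which the bonds change: N3, N2 and N4 of the azide, and C7 and C8 of the alkene. They belong to the two partners of the step as drawn: `Fc1cccc([N:3]=[N+:2]=[N-:4])c1.C[C:7](C(=O)C(F)(F)F)=[CH2:8]>>C[C@:7]1(C(=O)C(F)(F)F)[N:3](c2cccc(F)c2)[N:2]=[N:4][CH2:8]1`

The step drawn here, read from left to right, is a 1,3-dipolar cycloaddition of an azide to an alkene.

In the azide, N3 carries the aromatic ring with its fluorine, N2 is the central nitrogen with the formal positive charge, and N4 is the terminal nitrogen with the formal negative charge. In the alkene, C7 carries a methyl group and a carbonyl group that bears the trifluoromethyl group, and C8 is the methylene end. Two bonds form, N3-C7 and N4-C8, and they close a ring of five atoms. C7-C8 drops to a single bond, and N3-N2 drops to a single bond as well. The transition state is s-trans: the non-reacting carbonyl group on C7 has its oxygen on the side of its bond to C7 away from the double bond C7-C8.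

For the path that comes next, unless something else is named, barriers are counted from the complex of the two partners and given in electronic energy, in the gas phase, at B3LYP-D3(BJ)/def2-SVP. By bond order is meant the Wiberg bond order in the IAO basis, by charge the IAO charge. Take N3-C7 and N4-C8, the two new bonds, at a point on the climb. Once 27% of the stretch of the path in which the bonds change lies behind, the electronic energy at B3LYP-D3(BJ)/def2-SVP in the gas phase has come to 16.0 kcal/mol above the complex of the two partners; N3-C7 measures 2.38 Å (bond order 0.13), N4-C8 measures 2.16 Å (0.26).

Where on the path does the transition state lie? The transition state comes at 42% of the stretch of the path in which the bonds change.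

How high is the transition state? The calculation gives a barrier that comes to 18.6 kcal/mol above the complex of the two partners, in electronic energy at B3LYP-D3(BJ)/def2-SVP in the gas phase. Beside it stands a barrier that comes to 23.3 kcal/mol above the complex of the two partners, in electronic energy at ωB97M-V/def2-TZVP//B3LYP-D3(BJ)/def2-SVP in the gas phase.

How far have the bond changes come at that saddle point? Judged by how far the bond changes have come at the transition state, 37% on average (under 40% early, over 60% late), the transition state is early; the per cent of the stretch says where it lies on the way, which is another measure.

Which of the two new bonds has come further there? At the transition state, N3-C7 is less advanced than N4-C8.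

Do the two new bonds change together or one after the other? Along the path N4-C8 changes before N3-C7.

At what share of the stretch is each of them half changed? N4-C8 is half changed at 42% of the stretch of the path in which the bonds change, and N3-C7 is half changed at 65% of that stretch. The path has a single stage.

Look again at N3-C7 and N4-C8, now on the far side of the saddle point. Once 98% of the stretch of the path in which the bonds change lies behind, the electronic energy at B3LYP-D3(BJ)/def2-SVP in the gas phase has come to 4.2 kcal/mol below the complex of the two partners; N3-C7 measures 1.60 Å (bond order 0.85), N4-C8 measures 1.48 Å (0.98).

From the point at 98% of that stretch the energy has 10.1 kcal/mol yet to fall to the minimum at the product end of the path. The step has a reaction energy that comes to -14.3 kcal/mol between the minima at the two ends of the path, in electronic energy at B3LYP-D3(BJ)/def2-SVP in the gas phase.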